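The drawing `CC(=O)/[CH:8]=[CH:4]/[CH:7]=[CH2:5].C[N:3]=[O:6]>>CC(=O)[C@@H:8]1[CH:4]=[CH:7][CH2:5][O:6][N:3]1C` shows an acetyl group on C8, a terminal carbon of the diene `[CH2:5]=[CH:7]/[CH:4]=[CH:8]/C(C)=O`, and a methylene end bearing two hydrogens at its other terminal carbon, C5. The partner `C[N:3]=[O:6]` is nitrosomethane, with a methyl group on N3 and no substituent on O6. As drawn, from left to right, this step is a hetero-Diels-Alder reaction of a diene with a heterodienophile. The diene chain runs C8, C4, C7, C5, with double bonds drawn at C8-C4 and C7-C5 and a single bond drawn at C4-C7; at C8-C4 the acetyl group and C7 stand on opposite sides. The heterodienophile carries its double bond at N3-O6. Two bonds form: C8-N3 joins the nitrogen to the acetyl-bearing carbon, and C5-O6 joins the oxygen to the methylene end. N3-O6 drops to a single bond, C8-C4 and C7-C5 each drop to a single bond, and C4-C7 rises to a double bond. New in the product is a ring of six atoms: C8 now bears the acetyl group, one hydrogen and N3, and is a stereocentre; N3 bears the methyl group, C8 and O6; O6 links N3 to C5. The two barriers are taken from the separated molecules; one level serves throughout, B3LYP-D3(BJ)/def2-SVP, for geometries and harmonic frequencies too; free energies are for ideal gases at 1 atm each, 298.15 K; in this class two molecules meet at the saddle point. Three terms lead from the electronic barrier to the free energy of activation: zero-point energy, thermal enthalpy, and minus the temperature times the entropy, each as a change. This step's barrier goes from 4.3 kcal/mol in electronic energy to 20.2 kcal/mol in free energy: by +15.9 kcal/mol. At the saddle point the two partners travel and tumble as one body; the free motion that is lost shows in the entropy term, +14.4 kcal/mol by itself. 630 of this class's steps give a median correction of +15.1 kcal/mol; their middle four fifths span +14.2 kcal/mol to +15.9 kcal/mol; the step told here lies at the upper end of that range. A margin of 0.9 kcal/mol around the electronic barrier plus 15.1 kcal/mol took in at least four in five of these steps: keep it for a further step. On this step the rule predicts 19.4 kcal/mol, the calculation finds 20.2 kcal/mol, 0.8 kcal/mol away, inside the margin. B3LYP-D3(BJ)/def2-SVP puts this step's electronic barrier too low: on the same geometries ωB97M-V/def2-TZVP gives 13.9 kcal/mol.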